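Look at the reactant `C[C@H]1[O:8][CH2:3][C:7]1=O` before you think about any energy. You have a four-membered ring holding the oxygen O8, the methylene carbon C3, the carbonyl carbon C7 and a carbon that bears a methyl group. C3 sits between O8 and C7 and carries H3. C7 carries the ketone oxygen. Now look at the product `C[C@@H]([O+:8]=[CH-:3])[CH:7]=O`. The ring is gone. C3-C7 breaks, C3-H3 breaks, and C7-H3 forms, so C7 ends as an aldehyde carbon. C3 stays attached to O8 alone, drawn with a negative formal charge next to a positive one on O8. The three reacting atoms C3, H3 and C7 make a ring of three atoms at the transition state.

What would you expect from the drawings alone? A forecaster who saw only the structures reasoned that a carbon left with so few partners should be costly to make. It reasoned that the opening of the small ring and the lone pair on the neighbouring oxygen would help only in part. From that cost the forecaster expected a transition state close to the product in character. On the sequence, the forecaster thought that the ring bond between the two carbons should stretch first. It reasoned that the hydrogen would migrate only once the carbonyl carbon had been set loose. The forecaster therefore pictured cleavage and then hydrogen transfer as two stages over a single saddle.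

Now walk along the path with me. Two conventions are needed for that. For the energies, what follows is electronic energy at B3LYP-D3(BJ)/def2-SVP in the gas phase wherever nothing else is named, with each barrier counted from the minimum at the reactant end of the path. For the bonds, the bond orders are of Wiberg's kind, in the IAO basis.

Where does H3 stand when the energy is close to its top, and what has become of the ring bond there? The calculation finds that at 51% of the stretch of the path in which the bonds change the electronic energy at B3LYP-D3(BJ)/def2-SVP in the gas phase is 62.8 kcal/mol above the minimum at the reactant end of the path, with C7-H3 at 1.16 Å (bond order 0.77), C3-H3 at 1.97 Å (0.12), C3-C7 at 1.72 Å (0.71). Compare for yourself the two bonds to hydrogen with the carbon-carbon bond in that sentence.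

Which of the breaking bonds moves ahead, then? On the sequence: the blind forecast that C3-C7 would change before C3-H3 along the path does not hold: along the path C3-C7 lags behind C3-H3. The forming bond can be set against the ring bond as well: along the path C3-C7 lags behind C7-H3.

Where is the saddle itself? According to the calculation, the transition state comes at 55% of the stretch of the path in which the bonds change. On its character: the blind forecast that the transition state would be late holds: judged by how far the bond changes have come, the transition state is late.

How high is it? The calculation gives a barrier of 63.0 kcal/mol in electronic energy above the minimum at the reactant end of the path at B3LYP-D3(BJ)/def2-SVP in the gas phase. With a second functional on the same geometries it gives a barrier of 64.4 kcal/mol in electronic energy above the minimum at the reactant end of the path at ωB97M-V/def2-TZVP//B3LYP-D3(BJ)/def2-SVP in the gas phase. On the height: the blind forecast of 55.0 kcal/mol for the barrier in electronic energy above the minimum at the reactant end of the path at B3LYP-D3(BJ)/def2-SVP in the gas phase came out 8.0 kcal/mol too low.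

Next, go past the saddle to the product end and look at what remains of the link between C3 and C7. There, at 99% of the stretch of the path in which the bonds change the electronic energy at B3LYP-D3(BJ)/def2-SVP in the gas phase is 54.9 kcal/mol above the minimum at the reactant end of the path, with C7-H3 at 1.12 Å (bond order 0.89), C3-H3 at 2.43 Å (0.01), C3-C7 at 2.28 Å (0.18).

Does the path pause anywhere between these points? On its shape: the blind forecast that the path would run in two stages does not hold: the path runs in one stage.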